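How high is the barrier for the step `COC(=O)[c:4]1[n:8][n:9][cH:7][n:1][n:2]1.CC[C:6]#[C:3]C>>CC[C:6]1=[C:3](C)[C@@H:7]2[N:9]=[N:8][C@@:4]1(C(=O)OC)[N:2]=[N:1]2`, and what does its transition state look like?

Seeing the structures, the forecaster thought that the ring would act as the four-atom part across C4 and C7, and that the triple bond would supply the two-atom part with C6 and C3. Let us set out what is drawn before we follow that thought. The step drawn here, read from left to right, is a Diels-Alder reaction of an azine with an alkyne. Partner A is `COC(=O)[c:4]1[n:8][n:9][cH:7][n:1][n:2]1`, which bears N1, N2, C4, C7, N8 and N9, and partner B is `C[C:3]#[C:6]CC`, which bears C3 and C6.

Partner A is built on a six-membered ring of four nitrogens and two carbons. Going round that ring, one meets C4, N8, N9, C7, N1 and N2. C4 carries the ester group and C7 carries a hydrogen. On partner B, C6 carries the ethyl group and C3 carries the methyl group. Two bonds must form, C4-C6 and C7-C3. In the drawn product C6-C3 drops to a double bond, and N2-N1 and N8-N9 each rise to a double bond.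

Now follow the forecaster's reasoning from there. The forecaster reasoned that the nitrogen-rich ring would accept electrons and that the alkyne would donate them. It reasoned that the ester group on C4 would lower the ring's empty orbital and, mistakenly, that it would make C4 the more electrophilic end, a role that such an acceptor gives to the far carbon, C7. The ester on C4 would meet the ethyl group on C6, but the forecaster thought that both groups could rotate away. The forecaster judged that electronic control should win. The forecaster expected C4-C6 to be the shorter of the two forming bonds and C7-C3 the longer.

The barrier came next in that reasoning. The forecaster argued that the methyl and ethyl groups were weak donors and that the alkyne would be only slightly activated. The forecaster inferred its figure for the barrier from that alkyne and the single ester on the ring. The forecaster thought that a strongly exergonic reaction would pull the transition state toward the reactant side, but that the need to bend the alkyne would keep the forming bonds at typical distances. The forecaster concluded that the transition state would be central.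

Now we can turn to the calculation. Unless something else is named, an energy here is a free energy (harmonic, 1 atm) at ωB97M-V/def2-TZVP on geometries from B3LYP-D3(BJ)/def2-SVP in the gas phase and a barrier is counted from the complex of the two partners. The path has a single stage, and its saddle point has a single imaginary frequency of 399i cm-1.

Begin with the new bonds in the finished adduct, which has C4-C6 at 1.52 Å at the product end of the path and C7-C3 at 1.51 Å. Now go back to the saddle point, which has C4-C6 at 2.32 Å at the transition state. The forecast of 2.20 Å for C4-C6 is 0.12 Å shorter than the calculated value and counts as a hit. The other new bond stands at C7-C3 at 2.12 Å. The forecast of 2.35 Å for C7-C3 is 0.23 Å longer than the calculated value. The forecast that C4-C6 would be the shorter of the two forming bonds does not hold: C7-C3 is the shorter.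

Lengths alone leave open how much bonding is present, so we need bond orders as well. Here charges are IAO charges and bond orders are Wiberg bond orders in the IAO basis, at B3LYP-D3(BJ)/def2-SVP. The saddle point has a bond order of 0.26 for C4-C6 at the transition state and a bond order of 0.35 for C7-C3. Around C4 in the ring, the calculation has a bond order of 1.26 for C4-N2 and a bond order of 1.25 for C4-N8. Around C7 stand a bond order of 1.24 for N1-C7 and a bond order of 1.24 for N9-C7. The two nitrogen-nitrogen bonds come in at a bond order of 1.59 for N2-N1 and a bond order of 1.60 for N8-N9. The alkyne keeps a bond order of 2.40 for C6-C3. Measured along the whole path, C4-C6 has made 26% of its change in bond order, and C7-C3 has made 34% of its change in bond order. On average the two forming bonds stand at 30% of their change in bond order. The blind forecast that the transition state would be central does not hold: this is an early transition state.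

What about the frontier orbitals of the two partners? The gap from the HOMO of partner A to the LUMO of partner B at B3LYP-D3(BJ)/def2-SVP, 8.1 eV, is larger than the gap from the HOMO of partner B to the LUMO of partner A at B3LYP-D3(BJ)/def2-SVP, 3.4 eV.

Energy comes last, starting with the two partners at the saddle point: the electronic distortion energy of partner A at B3LYP-D3(BJ)/def2-SVP in the gas phase, 17.9 kcal/mol, is larger than that of partner B, 14.2 kcal/mol. Against that stands an electronic interaction energy of -22.4 kcal/mol between the two distorted partners at the transition state at B3LYP-D3(BJ)/def2-SVP in the gas phase. For the step from end to end, the calculation gives a -23.1 kcal/mol reaction energy in free energy (harmonic, 1 atm) between the minima at the two ends of the path at ωB97M-V/def2-TZVP//B3LYP-D3(BJ)/def2-SVP in the gas phase. Now for the barrier you asked about: one set of structures, the saddle point and the minima on both sides as optimised at B3LYP-D3(BJ)/def2-SVP, gives a barrier in free energy (harmonic, 1 atm) above the complex of the two partners in the gas phase of 25.2 kcal/mol at B3LYP-D3(BJ)/def2-SVP, 25.4 kcal/mol at B3LYP/6-31G(d), 25.0 kcal/mol at B3LYP-D3(BJ)/def2-TZVP, 25.0 kcal/mol at M06-2X/6-31G(d) and 26.4 kcal/mol at ωB97M-V/def2-TZVP. The blind forecast of 24.0 kcal/mol for the barrier in free energy (harmonic, 1 atm) above the complex of the two partners at ωB97M-V/def2-TZVP//B3LYP-D3(BJ)/def2-SVP in the gas phase lies 2.4 kcal/mol under the calculated value.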